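`FC(F)(F)O/[CH:7]=[CH:4]/[CH2:1][B:5](Cl)Cl`

Question: how high is the barrier of the step below, and how does the quoted number vary with the kind of energy, the level and the medium?

In the reactant, boron B5 carries two chlorine atoms and sits on the methylene carbon C1. C1 is joined to C4, C4 is double-bonded to C7, and C7 carries the trifluoromethoxy group. The reaction as drawn is `FC(F)(F)O/[CH:7]=[CH:4]/[CH2:1][B:5](Cl)Cl>>FC(F)(F)O[C@@H:7]([CH:4]=[CH2:1])[B:5](Cl)Cl`.

The step drawn here, read from left to right, is a 1,3-borotropic shift of an allylboron compound.

Drawn this way, B5-C7 forms and B5-C1 breaks, while C1-C4 rises to a double bond and C4-C7 drops to a single bond.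

The forecaster pictured a transition state with boron partly bonded to C1 and C7 at once. From the structures one would expect an easy shift because electron-deficient boron should provide the accepting orbital and no charge separation should be needed. The two chlorines should push lone-pair density into that orbital and raise the barrier somewhat. The oxygen lone pair, the forecaster thought, should help slightly by feeding density to C7 (probably a mistake, as an enol ether's oxygen feeds π density mainly to the far carbon, here C4), and the trifluoromethyl group should dampen that donation.

For the overall energy, the forecaster reasoned that the reactant would give up the conjugation of oxygen with its internal double bond. Oxygen donation to an adjacent boron was expected to repay part of that loss, and a stronger secondary carbon-boron bond to repay a little more, but both premises are mistaken: in the product the saturated C7 separates oxygen from boron, and a secondary carbon-boron bond is normally no stronger than a primary one. The forecaster concluded that the step would be uphill.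

For the numbers, energies are given in electronic energy at ωB97M-V/def2-TZVP//B3LYP-D3(BJ)/def2-SVP in the gas phase, unless something else is named, and a barrier is counted from the reactant at its lowest located minimum. The calculation gives a barrier of 25.8 kcal/mol in electronic energy above the reactant at its lowest located minimum at ωB97M-V/def2-TZVP//B3LYP-D3(BJ)/def2-SVP in the gas phase. The blind forecast of 17.0 kcal/mol for the barrier in electronic energy above the reactant at its lowest located minimum at ωB97M-V/def2-TZVP//B3LYP-D3(BJ)/def2-SVP in the gas phase lies 8.8 kcal/mol under the calculated value.

The ladder of energies starts from that bare value. Its next rung is a barrier of 25.3 kcal/mol in electronic energy with zero-point energy above the reactant at its lowest located minimum at ωB97M-V/def2-TZVP//B3LYP-D3(BJ)/def2-SVP in the gas phase. Then comes a barrier of 24.7 kcal/mol in enthalpy above the reactant at its lowest located minimum at ωB97M-V/def2-TZVP//B3LYP-D3(BJ)/def2-SVP in the gas phase. The harmonic treatment yields a barrier of 27.8 kcal/mol in free energy (harmonic, 1 atm) above the reactant at its lowest located minimum at ωB97M-V/def2-TZVP//B3LYP-D3(BJ)/def2-SVP in the gas phase. The treatment of low modes yields a barrier of 26.7 kcal/mol in free energy (low modes after Grimme, 1 atm) above the reactant at its lowest located minimum at ωB97M-V/def2-TZVP//B3LYP-D3(BJ)/def2-SVP in the gas phase.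

The standard state of a free energy for a dissolved species is the fixed reference concentration at which each species is counted. On that footing the harmonic treatment stands at a barrier of 27.8 kcal/mol in free energy (harmonic, 1 M) above the reactant at its lowest located minimum at ωB97M-V/def2-TZVP//B3LYP-D3(BJ)/def2-SVP in the gas phase. The low-mode treatment stands at a barrier of 26.7 kcal/mol in free energy (low modes after Grimme, 1 M) above the reactant at its lowest located minimum at ωB97M-V/def2-TZVP//B3LYP-D3(BJ)/def2-SVP in the gas phase.

The level of theory is the next thing to vary. On the geometries optimised at B3LYP-D3(BJ)/def2-SVP, the saddle point's and those of the minima on both sides, the barrier in electronic energy above the reactant at its lowest located minimum in the gas phase comes to 28.2 kcal/mol at B3LYP-D3(BJ)/def2-SVP, 22.5 kcal/mol at M06-2X/6-31G(d), 25.7 kcal/mol at ωB97X-D/def2-SVP, 27.7 kcal/mol at ωB97X-D/def2-TZVP and 25.8 kcal/mol at ωB97M-V/def2-TZVP. Set against the geometry's own level, going from B3LYP-D3(BJ)/def2-SVP to M06-2X/6-31G(d)//B3LYP-D3(BJ)/def2-SVP, in electronic energy in the gas phase, lowers the barrier, counted from the reactant at its lowest located minimum, by 5.7 kcal/mol. The next comparison is this: going from B3LYP-D3(BJ)/def2-SVP to ωB97X-D/def2-SVP//B3LYP-D3(BJ)/def2-SVP, in electronic energy in the gas phase, lowers the barrier, counted from the reactant at its lowest located minimum, by 2.5 kcal/mol. In the remaining one, going from B3LYP-D3(BJ)/def2-SVP to ωB97X-D/def2-TZVP//B3LYP-D3(BJ)/def2-SVP, in electronic energy in the gas phase, moves the barrier, counted from the reactant at its lowest located minimum, by 0.5 kcal/mol, which counts as about the same.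

Continuum models come at the end of the series, and here going from the gas phase to a conductor-like polarizable continuum model of acetonitrile at B3LYP-D3(BJ)/def2-SVP, in electronic energy, lowers the barrier, counted from the reactant at its lowest located minimum, by 3.1 kcal/mol. With the other model of that solvent, going from the gas phase to the SMD (solvation model based on density) continuum model of acetonitrile at B3LYP-D3(BJ)/def2-SVP, in electronic energy, lowers the barrier, counted from the reactant at its lowest located minimum, by 3.1 kcal/mol. For the second solvent, going from the gas phase to a conductor-like polarizable continuum model of toluene at B3LYP-D3(BJ)/def2-SVP, in electronic energy, lowers the barrier, counted from the reactant at its lowest located minimum, by 1.7 kcal/mol. With its other model, going from the gas phase to the SMD (solvation model based on density) continuum model of toluene at B3LYP-D3(BJ)/def2-SVP, in electronic energy, lowers the barrier, counted from the reactant at its lowest located minimum, by 1.3 kcal/mol.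

The step ends with a reaction energy in electronic energy between the minima at the two ends of the path at ωB97M-V/def2-TZVP//B3LYP-D3(BJ)/def2-SVP in the gas phase that comes to 3.8 kcal/mol. The geometry's own level has a reaction energy in electronic energy between the minima at the two ends of the path at B3LYP-D3(BJ)/def2-SVP in the gas phase that comes to 3.8 kcal/mol. The calculation also has a reaction energy in electronic energy between the separate, relaxed molecules of the two sides at ωB97M-V/def2-TZVP//B3LYP-D3(BJ)/def2-SVP in the gas phase that comes to 3.8 kcal/mol. The blind forecast of 5.0 kcal/mol for the reaction energy in electronic energy between the separate, relaxed molecules of the two sides at ωB97M-V/def2-TZVP//B3LYP-D3(BJ)/def2-SVP in the gas phase lies 1.2 kcal/mol over the calculated value and counts as a hit.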